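`CO[c:5]1[cH:4][cH:1]o[cH:8]1.FC(F)[CH:7]=[O:3]`

We begin with the ring of six reacting atoms at the saddle point, C8, C5, C4, C1, O3 and C7, and we write the step on the board right away: `CO[c:5]1[cH:4][cH:1]o[cH:8]1.FC(F)[CH:7]=[O:3]>>CO[C:5]1=[CH:4][C@@H:1]2O[C@H:8]1[C@@H:7](C(F)F)[O:3]2`. As drawn, from left to right, this step is a hetero-Diels-Alder reaction of a diene with a heterodienophile.

Let us read the left side slowly. C8 and C1 are the two ring carbons next to the ring oxygen, and C5, between C8 and C4, carries the methoxy group. C7 carries the difluoromethyl group and a double bond to O3. Reading across to the right, C8-C7 forms and C1-O3 forms. C5-C4 gains double-bond character, and C8-C5, C4-C1 and C7-O3 each drop to a single bond. The ring oxygen stays on C1 and C8 and ends up as a bridge in the product. The shape of the transition state is exo.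

The saddle point and the minima on both sides are optimised at B3LYP-D3(BJ)/def2-SVP, and every other level here is a single point on those structures. That leaves us with some open questions. How high is the barrier at the geometry's own level? What do the other two levels give for this same saddle point? And how far does each of them stand from the geometry's own level?

For what comes next, the setting, unless another is named: electronic energy, B3LYP-D3(BJ)/def2-SVP, the gas phase, with a barrier measured from the separated molecules. Starting at the level of the optimisation, we write down a barrier that comes to 9.4 kcal/mol above the separated molecules, in electronic energy at B3LYP-D3(BJ)/def2-SVP in the gas phase. Beside it we put a barrier that comes to 15.5 kcal/mol above the separated molecules, in electronic energy at B3LYP/def2-SVP//B3LYP-D3(BJ)/def2-SVP in the gas phase. Then comes a barrier that comes to 11.2 kcal/mol above the separated molecules, in electronic energy at M06-2X/6-311+G(d,p)//B3LYP-D3(BJ)/def2-SVP in the gas phase.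

Now the two sides of the arrow, with the bridged product set against the two starting molecules. Again starting at the level of the optimisation, we have a reaction energy that comes to -7.5 kcal/mol between the separate, relaxed molecules of the two sides, in electronic energy at B3LYP-D3(BJ)/def2-SVP in the gas phase. Next to it stands a reaction energy that comes to -1.8 kcal/mol between the separate, relaxed molecules of the two sides, in electronic energy at B3LYP/def2-SVP//B3LYP-D3(BJ)/def2-SVP in the gas phase. The last line in this column is a reaction energy that comes to -11.8 kcal/mol between the separate, relaxed molecules of the two sides, in electronic energy at M06-2X/6-311+G(d,p)//B3LYP-D3(BJ)/def2-SVP in the gas phase.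

Back to the saddle point, and to the distance of each level from the geometry's own. Keeping the same order of levels, in electronic energy in the gas phase, the change from B3LYP-D3(BJ)/def2-SVP to B3LYP/def2-SVP//B3LYP-D3(BJ)/def2-SVP raises the barrier, counted from the separated molecules, by 6.1 kcal/mol. And for the remaining level, in electronic energy in the gas phase, the change from B3LYP-D3(BJ)/def2-SVP to M06-2X/6-311+G(d,p)//B3LYP-D3(BJ)/def2-SVP raises the barrier, counted from the separated molecules, by 1.8 kcal/mol.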